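`Cl[C:8]1=[CH:2]C[CH:9]=[CH:3]1.c1ccc([C:4](c2ccccc2)=[S:6])cc1`

The two bonds to be made are C2-C4 and C9-S6, and no bond has to be broken outright in `Cl[C:8]1=[CH:2]C[CH:9]=[CH:3]1.c1ccc([C:4](c2ccccc2)=[S:6])cc1>>Cl[C:8]1=[CH:3][C@H:9]2C[C@@H:2]1[C:4](c1ccccc1)(c1ccccc1)[S:6]2`. The step drawn here, read from left to right, is a hetero-Diels-Alder reaction of a diene with a thiocarbonyl compound. On the left stands `Cl[C:8]1=[CH:2]C[CH:9]=[CH:3]1`, a chlorocyclopentadiene: a five-membered carbon ring with two double bonds and one methylene group. Its partner, `[S:6]=[C:4](c1ccccc1)c1ccccc1`, is thiobenzophenone, a carbon-sulfur double bond whose carbon carries two phenyl groups. On the right stands a single molecule, `Cl[C:8]1=[CH:3][C@H:9]2C[C@@H:2]1[C:4](c1ccccc1)(c1ccccc1)[S:6]2`, a bridged bicycle. C2 and C9 are the two ends of the diene, and each carries one hydrogen. C4 is the thiocarbonyl carbon and S6 its sulfur. Chlorine sits on C8, an inner carbon of the diene, which is adjacent to C2 and separated from C9 by C3. The new bond C2-C4 therefore joins the thiocarbonyl carbon to the diene end next to the chlorine-bearing carbon, and the new bond C9-S6 joins sulfur to the remote end. C2-C8, C3-C9 and C4-S6 are double bonds on the left, and each drops to a single bond. C8-C3 rises to a double bond, which bears the chlorine on the right. C2 and C9 are drawn as stereocentres in the product. The product holds a six-membered ring containing the sulfur atom, and the methylene group bridges that ring. In this class two molecules become one; energies, geometries and harmonic frequencies alike come from B3LYP-D3(BJ)/def2-SVP, gas phase; both reaction energies are differences between the separate, relaxed molecules of the two sides, product side less reactant side. This step's reaction energy: -21.0 kcal/mol in electronic energy, -17.4 kcal/mol with zero-point energy; the correction is +3.6 kcal/mol. Every vibration keeps some energy even at absolute zero, its zero-point energy, and the correction is the change of that energy; one molecule made from two has more vibrations than the two had together. Taking every class together, over 30,156 computed steps in which two molecules become one, none larger than 28 non-hydrogen atoms, the corrections have +4.5 kcal/mol as their median, and four in five of them lie from +3.4 kcal/mol to +5.6 kcal/mol; for a step whose class is not counted, that gives the rule by the count of molecules: electronic reaction energy plus 4.5 kcal/mol, margin 1.1 kcal/mol. That margin comes from the classes counted, most of them cycloadditions, and holds less often outside them. Counting this class alone, 160 steps give a median correction of +3.9 kcal/mol, four in five between +3.1 kcal/mol and +4.7 kcal/mol; this step lies inside that range. To estimate the reaction energy with zero-point energy of a further step of this class, add 3.9 kcal/mol to its electronic reaction energy and allow a margin of 0.8 kcal/mol, and at least four in five of the counted corrections lie that near the median; such a margin covers the correction alone and says nothing of how accurate either reaction energy is. Here the rule by the count of molecules yields -16.5 kcal/mol and the calculation -17.4 kcal/mol: a gap of 0.9 kcal/mol, inside that rule's margin of 1.1 kcal/mol. With the class known, -21.0 kcal/mol plus 3.9 kcal/mol comes to -17.1 kcal/mol, which leaves 0.3 kcal/mol to the computed -17.4 kcal/mol, inside the class's margin of 0.8 kcal/mol; here the class's rule comes nearer.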